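Start with what the drawing shows. In `C[C:1](=[O:6])[N:4](O)[C:2](=O)O` the nitrogen N4 carries three things: a hydroxyl group, the acetyl carbon C1 and the carboxyl carbon C2. C1 bears a methyl group and the carbonyl oxygen O6. C2 bears its own carbonyl oxygen and a hydroxyl group. In the product `C/[C:1]([O:6][C:2](=O)O)=[N:4]\O` the carboxyl group has moved from nitrogen to oxygen. C2-O6 forms. N4-C2 breaks. As drawn, N4-C1 rises to a double bond and C1-O6 drops to a single bond. The four reacting atoms C1, O6, C2 and N4 form a ring of four atoms in the transition state, and the methyl group stays where it was.

What would one expect from the structures alone? The forecaster reasoned that a four-membered cyclic transition state should be costly. It thought that the lone pair on O6 would be poorly aligned for attack at C2. The forecaster argued that the oxygen atoms on C2 could steady a carbon that is turning tetrahedral, and it reasoned that the hydroxyl group on N4 should make the nitrogen leave more readily. It expected these heteroatoms to take something off the cost of the climb. On the sequence, the forecaster held that C2 is electrophilic, so that attack by O6 should run in front of the departure of N4. The forecaster assumed that neither side would be strongly favoured in energy, so it expected the transition state to sit midway. It pictured no tetrahedral intermediate as a true minimum, so the whole change should pass in one continuous stage.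

Now the path itself, from the reactant end. Two conventions are needed for that: barriers are counted from the minimum at the reactant end of the path; unless something else is named they are given in electronic energy, in the gas phase, at B3LYP-D3(BJ)/def2-SVP, and bond orders are Wiberg bond orders in the IAO basis and charges are IAO charges.

The thing to look at near the start is how far O6 still stands from C2 while the carboxyl group sits on nitrogen. The calculation gives this snapshot of the molecule: 1% into the stretch of the path in which the bonds change, the electronic energy at B3LYP-D3(BJ)/def2-SVP in the gas phase stands at 22.1 kcal/mol above the minimum at the reactant end of the path; C2-O6 is 2.69 Å long (bond order 0.01), N4-C2 is 1.46 Å long (0.89).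

How high is the top? The calculation gives a 52.5 kcal/mol barrier in electronic energy above the minimum at the reactant end of the path at B3LYP-D3(BJ)/def2-SVP in the gas phase. Beside it stands a 50.6 kcal/mol barrier in electronic energy above the minimum at the reactant end of the path at ωB97M-V/def2-TZVP//B3LYP-D3(BJ)/def2-SVP in the gas phase. On the height, the blind forecast of 36.0 kcal/mol for the barrier in electronic energy above the minimum at the reactant end of the path at B3LYP-D3(BJ)/def2-SVP in the gas phase came out 16.5 kcal/mol too low.

Where along the bond changes does that top lie? According to the calculation, the transition state lies at 48% of the stretch of the path in which the bonds change. On the position, the blind forecast that the transition state would be central holds: judged by how far the bond changes have come, the transition state is central.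

Do the two sigma bonds trade places one by one? On the sequence, the forecast that C2-O6 would change before N4-C2 along the path stays open: the calculation does not settle it.

Beyond the top, the same two distances around C2 are the ones to watch, now with the carboxyl group on the oxygen side. In the calculation, 75% into the stretch of the path in which the bonds change, the electronic energy at B3LYP-D3(BJ)/def2-SVP in the gas phase stands at 31.8 kcal/mol above the minimum at the reactant end of the path; C2-O6 is 1.43 Å long (bond order 0.86), N4-C2 is 2.32 Å long (0.04).

What remains is the shape of the path as a whole, and on that the blind forecast that the path would run in one stage holds: along the path the bonds change in one stage.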